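All the forecaster has is the drawing. It has the reactant `COc1ccc(/[CH:4]=[CH:3]/[CH2:8][S:9][C:1]#[N:7])cc1`, the product `[CH2:8]=[CH:3][C@H:4]([N:7]=[C:1]=[S:9])c1ccc(OC)cc1` and the list of bonds that change. Energies, lengths and charges stay hidden from it. So let us stand where it stands and read the structure along the chain. C4 carries the aryl ring, with its methoxy group in the para position, and C4 shares the double bond with C3. C3 is joined to the methylene carbon C8, C8 to the sulfur S9, and S9 to C1 of the cyano group, whose nitrogen is N7. In the product, N7-C4 is the new bond and S9-C8 breaks. C3-C8 rises to a double bond and C3-C4 drops to a single bond. C1-S9 rises to a double bond, N7-C1 drops from a triple to a double bond, and the cyano group ends up as the isothiocyanate group. The reacting atoms C4, C3, C8, S9, C1 and N7 make a ring of six atoms at the transition state.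

Now let us follow the forecaster's reasoning. The forecaster reasoned that this is a thermal sigmatropic shift of an allyl thiocyanate to an allyl isothiocyanate. It reasoned that the sulfur-carbon bond should be weak and polarizable, with ion-pair character at the transition state. The forecaster pictured positive charge on the allyl fragment and negative charge on the thiocyanate fragment. It reasoned that the para-methoxyphenyl group on C4 should stabilise that positive charge and should lower the barrier relative to the unsubstituted compound. The forecaster expected S9-C8 to stretch beyond its normal length for the same reason. The forecaster assumed that N7-C4 would stay long at a secondary benzylic carbon. Entropy should cost little in a unimolecular step, and the forecaster judged that the free-energy barrier would stay close to the electronic one. It concluded that bond making and bond breaking should be comparably advanced, which would make the transition state central.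

Let us turn to the calculation and agree on our terms: the level is ωB97M-V/def2-TZVP//B3LYP-D3(BJ)/def2-SVP in the gas phase and the energies are given in free energy (harmonic, 1 M), unless something else is named; a barrier is counted from the minimum at the reactant end of the path. How high is the climb? We can put the barrier on the board for each method in turn. With the saddle point and the minima on both sides kept as optimised at B3LYP-D3(BJ)/def2-SVP, the barrier in free energy (harmonic, 1 M) above the minimum at the reactant end of the path in the gas phase comes to 17.2 kcal/mol at B3LYP-D3(BJ)/def2-SVP, 24.5 kcal/mol at M06-2X/6-31G(d), 24.6 kcal/mol at ωB97X-D/def2-SVP, 25.5 kcal/mol at ωB97X-D/def2-TZVP and 25.6 kcal/mol at ωB97M-V/def2-TZVP. The blind forecast of 24.0 kcal/mol for the barrier in free energy (harmonic, 1 M) above the minimum at the reactant end of the path at ωB97M-V/def2-TZVP//B3LYP-D3(BJ)/def2-SVP in the gas phase came out 1.6 kcal/mol too low, which counts as a hit. And the balance of the whole step? The calculation puts it at a 0.5 kcal/mol reaction energy in free energy (harmonic, 1 M) between the minima at the two ends of the path at ωB97M-V/def2-TZVP//B3LYP-D3(BJ)/def2-SVP in the gas phase. What does the route between the two ends look like? The path runs in one stage.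

Next comes the saddle point itself, and we start on the sulfur side. We begin with S9-C8 measuring 1.89 Å at the reactant end of the path, and the optimised saddle point has S9-C8 measuring 2.91 Å at the transition state. The forecast of 2.45 Å for S9-C8 came out 0.46 Å too short. Over on the nitrogen side, the same structure has N7-C4 measuring 2.11 Å. The forecast of 2.25 Å for N7-C4 came out 0.14 Å too long, which counts as a hit. For comparison, we write down N7-C4 measuring 1.44 Å at the product end of the path.

Now one convention goes on the board: by bond order is meant the Wiberg bond order in the IAO basis, by charge the IAO charge, at B3LYP-D3(BJ)/def2-SVP. What happens on the four atoms at the ends of the breaking and forming bonds? For S9 we set 0.21 e on S9 at the reactant end of the path beside -0.07 e on S9 at the transition state. For N7 we have -0.23 e on N7 at the reactant end of the path beside -0.34 e on N7 at the transition state. C8 shows -0.29 e on C8 at the reactant end of the path beside -0.22 e on C8 at the transition state, and C4 shows -0.11 e on C4 at the reactant end of the path beside 0.02 e on C4 at the transition state.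

Let us go around the ring by bond order. The saddle point has N7-C4 with a bond order of 0.32 and S9-C8 with a bond order of 0.17. Around the cyano end we read C1-S9 with a bond order of 1.57 and N7-C1 with a bond order of 2.35. Along the carbon chain we read C8-C3 with a bond order of 1.70 and C3-C4 with a bond order of 1.26.

How far has each bond come? N7-C4 stands at 33% of its change in bond order, and S9-C8 stands at 82% of its change in bond order. S9-C8 is further along than N7-C4 at the transition state. Bond making and bond breaking are thus less evenly advanced than the forecaster guessed. The two forming and breaking bonds have made 57% of their change in bond order on average at the transition state. The same structure carries a synchronicity of 0.57 at the transition state. The blind forecast that the transition state would be central holds: the transition state is central.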